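Which bonds change in the step `[H]/[N:7]=[CH:3]/[O:4][CH:6](C)O>>C[CH:6](O)[NH:7][CH:3]=[O:4]`, what sits at the reacting atoms, and how does the correction to this step's barrier stand among the steps of its class? The bonds change in a ring of four atoms at the saddle point: C3, O4, C6 and N7. The steps classed with this one are steps that start from one molecule, taken from two public data sets and computed anew; they share one pattern of bonds with it: a carbon-nitrogen bond forms, a carbon-oxygen bond breaks, a carbon-oxygen single bond becomes a double bond and a carbon-nitrogen double bond becomes a single bond. The class takes in which changing bonds share an atom and leaves out all else in a structure; in size the members go up to 9 non-hydrogen atoms. The reactant is an open-chain molecule in which O4 links two carbons. C3 is the carbon of an imine unit: it bears one hydrogen, a double bond to N7 and a single bond to O4. N7 bears one hydrogen beside that double bond. C6 is the other carbon on O4, and it bears a methyl group, a hydroxyl group and one hydrogen. The C6-N7 bond forms and the C6-O4 bond breaks. The C3-O4 bond rises to a double bond, and the C3-N7 bond drops to a single bond. The new bonds make the product a formamide: C3 now bears O4 as its carbonyl oxygen, N7 joins C3 to C6, and C6 bears N7 beside its methyl and hydroxyl groups. One level throughout, B3LYP-D3(BJ)/def2-SVP, geometries and harmonic frequencies included; 298.15 K, an ideal gas at 1 atm; in this class one molecule passes through the saddle point; each barrier is taken from the minimum at the reactant end of the path. To the electronic barrier are added the changes in zero-point energy and thermal enthalpy and the entropy term, which is minus the temperature times the change in entropy. This step's barrier goes from 41.8 kcal/mol in electronic energy to 39.7 kcal/mol in free energy: by -2.1 kcal/mol. 46 steps counted for the class: a median correction of -1.9 kcal/mol, four in five between -3.6 kcal/mol and -0.4 kcal/mol; this step's correction lies inside that range. To estimate a further step of this class, take 1.9 kcal/mol off its electronic barrier and expect to be within 1.7 kcal/mol, as for at least four in five counted steps. For this step the median correction gives 39.9 kcal/mol, the computed barrier 39.7 kcal/mol: a gap of 0.2 kcal/mol, inside the margin.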